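`Cc1ccc([C:7]2=[CH:5][CH:9]=[CH:2][C@@:8]2(C)[CH:3]=O)cc1`

Start with the groups around the ring: C8 carries a methyl group and a formyl group, attached through its carbon C3, and you find a para-tolyl group right next door on C7, as drawn in `Cc1ccc([C:7]2=[CH:5][CH:9]=[CH:2][C@@:8]2(C)[CH:3]=O)cc1>>Cc1ccc([C@:7]2([CH:3]=O)[CH:5]=[CH:9][CH:2]=[C:8]2C)cc1`. The step drawn here, read from left to right, is a [1,5]-sigmatropic shift of an acyl group around a cyclopentadiene ring.

What do you have on the left? The reactant is a cyclopentadiene, a ring of five carbons running C7, C5, C9, C2, C8 and back to C7. Its two ring double bonds are C7-C5 and C9-C2. C8 is the one saturated ring carbon, with four bonds to C7, C2, the methyl group and C3, and it is a stereocentre. C5, C9 and C2 bear one hydrogen each, while C7 bears the para-tolyl group and no hydrogen. C3 bears a hydrogen and a double bond to oxygen, and you will find both on the right as well.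

Which bonds change? You can count them off the two drawings. C3-C8 breaks and C3-C7 forms, so one bond to the formyl carbon is lost and one is gained, between two ring atoms that are bonded to each other on both sides. And the ring double bonds? C7-C5 drops to a single bond, C9-C2 drops to a single bond, C5-C9 rises to a double bond and C8-C2 rises to a double bond.

What is new on the right? The product has the new double bonds C5-C9 and C8-C2, its saturated stereocentre is C7, bearing both the para-tolyl group and the formyl group, and C8 keeps the methyl group as its one substituent.

On geometries from B3LYP-D3(BJ)/def2-SVP throughout: electronic energies in the gas phase, with barriers from the reactant at its lowest located minimum.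

The barrier of this step: 17.0 kcal/mol at B3LYP/def2-SVP; 17.3 kcal/mol at B3LYP-D3(BJ)/def2-SVP; the move, +0.3 kcal/mol. In its class, 136 steps computed alike, the same change comes to +0.4 kcal/mol in the median and to between -0.3 kcal/mol and +1.2 kcal/mol in eight of ten: this step lies inside that span. The class's median move, +0.4 kcal/mol, is small: what counts on a next step of this class computed alike is the allowance: the barrier at B3LYP/def2-SVP with the median added came within 0.8 kcal/mol of the barrier at B3LYP-D3(BJ)/def2-SVP in eight of ten or more of these steps. On this step itself 17.0 kcal/mol with the median added gives 17.4 kcal/mol, 0.1 kcal/mol from the 17.3 kcal/mol at B3LYP-D3(BJ)/def2-SVP: within that allowance; without the median added the miss is 0.3 kcal/mol; this step is one of the 136 steps counted.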